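In `C[C:3]#[N+:8][CH-:7][C:5](C(F)(F)F)=[CH2:4]>>C[C:3]1=[N:8][CH:7]=[C:5](C(F)(F)F)[CH2:4]1` the one bond to be made is C3-C4, which joins the two ends of a chain, and no bond has to be broken. The reactant is an open chain running C3, N8, C7, C5, C4, and it bears two opposite formal charges: plus on N8 and minus on C7. At one end, C3 carries a methyl group and is joined to N8 by a triple bond. C7 carries one hydrogen and has single bonds to N8 and C5. C5 carries a trifluoromethyl group and is joined by a double bond to C4, the terminal methylene carbon at the other end of the chain. In the same step, C3-N8 drops from a triple to a double bond, C5-C4 drops to a single bond and C7-C5 rises to a double bond, while both formal charges disappear. The product is a neutral ring of five atoms. In it, C4 is a methylene carbon bonded to C3 and C5. A card (a summary in numbers, counted over reactions of one class) of this reaction's class rests on 53 reactions that we have computed ourselves; each is, as drawn, a 1,5-electrocyclisation of a C-vinyl nitrile ylide; they all start from a nitrile ylide with a prop-1-en-2-yl group on the carbanion carbon and a carbon group on the nitrile carbon, a C-vinyl nitrile ylide with methyl on the nitrile carbon and a group on the inner carbon of the vinyl group or a C-vinyl nitrile ylide with a para-substituted phenyl ring on the nitrile carbon. Electronic energies throughout, at ωB97M-V/def2-TZVP//B3LYP-D3(BJ)/def2-SVP in the gas phase; barriers are measured from the minimum at the reactant end of the path. The barriers on the card centre on a median of 9.9 kcal/mol and, for eight of ten, stay between 9.1 kcal/mol and 10.8 kcal/mol. The card's test on itself: each member is left out in turn and given the median of the others; the mean absolute error is 0.6 kcal/mol, and 100% of the estimates lie within two kcal/mol. Estimated from the other members alone, this reaction's barrier is 9.9 kcal/mol. This reaction's own calculation finds a barrier of 10.6 kcal/mol. Against the card's middle eight tenths this barrier lies inside the span. At 0.7 kcal/mol too low, the estimate's miss is about as large as the card's mean error of 0.6 kcal/mol. At the saddle point, C3-C4 measures 2.43 Å to 2.46 Å in eight of ten of the card's reactions, 2.45 Å by the card's estimate and 2.44 Å in the calculation.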